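`[CuH:1]<-1(<-[C]2N(c3c(cc(C)cc3C)C)C=CN2c2c(C)cc(cc2C)C)<-[CH2:2]=[CH:4]1CNc1nccc(-c2c(c(=O)n3n2CCC3)-c2ccc(F)cc2)n1`

The organic partner is an allyl amine, held side-on at Cu1 through its terminal alkene, C2-C4. C4 carries a methylene linked to an amino group, and that amino group sits on a pyrimidine ring. The pyrimidine in turn bears a fused bicyclic pyrazolone, itself carrying a fluorophenyl group. The whole step reads as follows: `[CuH:1]<-1(<-[C]2N(c3c(cc(C)cc3C)C)C=CN2c2c(C)cc(cc2C)C)<-[CH2:2]=[CH:4]1CNc1nccc(-c2c(c(=O)n3n2CCC3)-c2ccc(F)cc2)n1>>[Cu:1]([CH2:2][CH2:4]CNc1nccc(-c2c(-c3ccc(cc3)F)c(n3CCCn32)=O)n1)<-[C]1N(c2c(cc(C)cc2C)C)C=CN1c1c(cc(C)cc1C)C`. Beside the alkene on the metal lies H1, attached to Cu1 and to no other atom at the start. In the starting complex Cu1 carries a dimesityl imidazolylidene carbene.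

The drawing leaves several matters open. Which carbon of the alkene takes H1, and which carbon keeps the metal? In kind, the step is an insertion of an alkene into a copper-hydrogen bond that leaves copper on the end carbon. As drawn, C4-H1 forms, and Cu1-H1 and Cu1-C4 break. The direction of addition was set by the drawing and not found by the calculation, and the direction with Cu1 on C4 is not told here. Does any other part of the organic partner enter the account, the amino group or the pyrazolone carbonyl for instance? No other reactive group of the molecule was tried. Which spin state does the metal keep along the path? The complex was taken as a singlet throughout. The geometries and energies were obtained with OrbMol v2, a neural network potential; it was trained to reproduce ωB97M-V/def2-TZVPD, and a small network, taught at that level on copper hydride insertions that leave copper on the inner carbon and on like steps at other metals, but on none that leave copper on the end carbon, corrected both geometries and energies.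

How far does H1 travel along the path, and what becomes of the hold of the metal on the alkene? The reading begins with the moving hydrogen. In the first minimum Cu1-H1 is 1.57 Å, at the transition state 1.63 Å. At the transition state C4-H1 measures 1.60 Å. The reading then turns to the carbons of the alkene. Cu1-C4 is 2.04 Å in the first minimum and 2.03 Å at the transition state. C4-C2 is 1.38 Å in the first minimum and 1.44 Å in the transition state.

In the second minimum the drawing gives the connectivity: the organic partner sits on Cu1 as an alkyl group through C2, C4 is a methylene, and the carbene stays on the metal. The amino group, the pyrimidine, the pyrazolone and the fluorophenyl group come through the step unchanged. No bond lengths are given for the end, as too few were checked.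

What does the passage cost, and what does it return? The scale is gas-phase electronic energy, from the first minimum. The step meets a barrier that comes to 14.4 kcal/mol. A single starting conformer underlies the barrier. Counted from the start, the final form is 15.8 kcal/mol lower. Zero-point energy is left out of the electronic energies, and a hydrogen moves in this step.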